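Which bonds change in the step `CC(C)C/[C:2](=[CH:7]/[CH-:10][N+:6]#[C:4]C)[CH3:1]>>CC(C)C[C:2](/[CH:7]=[CH:10]\[N:6]=[CH:4]\C)=[CH2:1]`, and what barrier does the calculation give for it? H1-C4 has to form and H1-C1 has to break. The step drawn here, read from left to right, is a [1,6] shift of hydrogen from a methyl group, cis to the dipole on the far carbon of the vinyl group, to the nitrile carbon of a C-vinyl nitrile ylide, giving a 2-azatriene. In the reactant, C4 carries a methyl group and is triple-bonded to N6, which bears the formal positive charge. N6 is joined to C10, which bears one hydrogen and the formal negative charge. C10 is joined to C7, which also bears one hydrogen, and C7 is double-bonded to C2. C2 carries the isobutyl group and C1, the methyl carbon that holds H1. As H1 moves from C1 to C4, C1-C2 rises to a double bond, C2-C7 drops to a single bond and C7-C10 rises to a double bond. The product carries no formal charge: C1 is now a methylene end, and C4 bears the former H1 and its methyl group and is double-bonded to N6. Both barriers are electronic energies in the gas phase, counted from the reactant at its lowest located minimum, on geometries from B3LYP-D3(BJ)/def2-SVP. This step's barrier is 16.2 kcal/mol at B3LYP/def2-SVP and 12.8 kcal/mol at B3LYP-D3(BJ)/def2-SVP: it moves by -3.4 kcal/mol. Over 166 steps of the class, computed alike, that change has a median of -1.9 kcal/mol; its middle eight tenths run from -3.2 kcal/mol to -0.7 kcal/mol: this step lies under the lower end of that span. The barrier at B3LYP-D3(BJ)/def2-SVP of a next step computed alike is estimated by its barrier at B3LYP/def2-SVP with the class's median added, give or take 1.3 kcal/mol: for eight of ten or more of the counted steps the allowance was enough. The bare distance between this step's two barriers is 3.4 kcal/mol; the sum with the median is 14.3 kcal/mol, 1.5 kcal/mol the distance left: outside the allowance. This step does not belong to the 166 steps counted.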